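`C/[N+:5]([O-:8])=[CH:6]/C1CC1.NC(=O)[CH:9]=[CH2:1]>>C[N:5]1[O:8][CH2:1][C@H:9](C(N)=O)[C@@H:6]1C1CC1`

`C/[CH:6]=[N+:5](/C)[O-:8].NC(=O)[CH:9]=[CH2:1]>>C[C@@H:6]1[N:5](C)[O:8][CH2:1][C@@H:9]1C(N)=O`

Read from left to right, both reactions drawn here are of one class: each is a 1,3-dipolar cycloaddition of a nitrone to an alkene.

Same in both reactions: the alkene partner, whose C9 carries a carbamoyl group and whose C1 is a methylene end, and the core of the nitrone, where N5 has a formal plus charge, a methyl group, a bond to O8 with its formal minus charge, and a double bond to C6. C6 also has one hydrogen. Two bonds form, C6-C9 and O8-C1, and no bond breaks outright. C6-N5 drops to a single bond, and C9-C1 drops to a single bond. The one change between the members is the group on C6: a cyclopropyl ring in the cyclopropyl member, a methyl group in the methyl member. The varied group sits directly on a reacting atom, one that gains a bond, the new bond C6-C9. The methyl group on N5 is present in both members. Each product is a neutral saturated five-membered ring running N5, O8, C1, C9, C6 and back to N5. In it N5 keeps its methyl group, C9 keeps the carbamoyl group and C6 keeps the varied group.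

Each structure is the one optimised in the gas phase, with the solvent model added by a single-point calculation; the two barriers have the same kind of zero: the separated molecules; all barriers here are electronic energies from one level, B3LYP-D3(BJ)/def2-SVP; at 1.0 kcal/mol or less a gap counts as too close to call.

In the gas phase the barrier is 6.2 kcal/mol for the cyclopropyl member and 7.4 kcal/mol for the methyl member; between the two lies a gap of 1.2 kcal/mol, the cyclopropyl member being the lower.

For the cyclopropyl member the barrier in a conductor-like polarizable continuum model of toluene is 8.4 kcal/mol, for the methyl member it is 9.5 kcal/mol; the gap is 1.1 kcal/mol, and the lower barrier is the cyclopropyl member's.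

From the gas phase to the conductor-like model of toluene the cyclopropyl member's barrier moves by +2.2 kcal/mol and the methyl member's by +2.1 kcal/mol; the gap, the methyl member's barrier less the cyclopropyl member's, goes from +1.2 kcal/mol to +1.1 kcal/mol: a move of 0.1 kcal/mol.

Taking the counted pairs of the class together, 161 pairs of 208 reactions, 1.5 kcal/mol is the median size of a barrier's move and 0.2 kcal/mol that of a gap's; eight of ten gaps move by 0.5 kcal/mol or less; of the 97 pairs whose gap is called in the gas phase, the order in the conductor-like model of toluene is the same in 87, the reverse in none and too close to call in 10; this pair is among those counted.

As for a further pair of this class, take the gap in the gas phase as the estimate of the gap in the conductor-like model of toluene, usually to within 0.5 kcal/mol; against a gap's 0.2 kcal/mol, a barrier's own median move is 1.5 kcal/mol: twice as much or more; none of these numbers says how accurate the continuum model is.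

This pair's gap moves by 0.1 kcal/mol, within the allowance of 0.5 kcal/mol; the order of the two holds, with the cyclopropyl member the lower in the gas phase as in the conductor-like model of toluene.

How often such an estimate holds was counted on some computed cases of the class; for further cases it may hold less often.

The members are compared by their exo transition states, and the endo ones are left out.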